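Look first at what the two paths share. You start from the same pair of molecules, the alkyne `[CH:8]#[C:3]C` and the sulfenic acid `COc1cccc([S:5][OH:6])c1`. In both paths O6-H6 breaks, H6 goes to one alkyne carbon and S5 goes to the other, and S5 keeps O6, now through a double bond. In either product C3 and C8 are joined by a double bond, where the alkyne has a triple bond.

Where, then, is the fork? It lies in which carbon takes which atom. In the alkyne, C8 carries one hydrogen and C3 carries the methyl group. The sulfur at less substituted carbon path is drawn as `C[C:3]#[CH:8].COc1cccc([S:5][OH:6])c1>>COc1cccc([S@@:5](/[CH:8]=[CH:3]/C)=[O:6])c1`: C8-S5 forms and C3-H6 forms, and you arrive at `C/C=C/[S@@](=O)c1cccc(OC)c1`. The sulfur at more substituted carbon path swaps the partners, as in `C[C:3]#[CH:8].COc1cccc([S:5][OH:6])c1>>COc1cccc([S@:5]([C:3](C)=[CH2:8])=[O:6])c1`: C3-S5 forms and C8-H6 forms, and you arrive at `C=C(C)[S@](=O)c1cccc(OC)c1`.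

Three questions are open. How far have the new bonds come at each transition state? How high is each barrier? And what sets the two transition states apart?

A word on terms before you read any progress: by bond order is meant the Wiberg bond order in the IAO basis, by charge the IAO charge, at B3LYP-D3(BJ)/def2-SVP. How far has sulfur come on its way to C8? C8-S5 stands at 44% of its change in bond order at the transition state of the sulfur at less substituted carbon path. And the hydrogen travelling from O6 to C3? C3-H6 stands at 39% of its change in bond order, and O6-H6 and C3-H6 are about equally far along at the transition state of the sulfur at less substituted carbon path.

Now swap the partners. How far has sulfur come on its way to C3? C3-S5 stands at 39% of its change in bond order at the transition state of the sulfur at more substituted carbon path, and at the transition state of the sulfur at more substituted carbon path, O6-H6 and C3-S5 are about equally far along. And the hydrogen travelling from O6 to C8? C8-H6 stands at 42% of its change in bond order at the transition state of the sulfur at more substituted carbon path, and at the transition state of the sulfur at more substituted carbon path, O6-H6 and C8-H6 are about equally far along.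

How high is each barrier, then? You need the convention for that: energies are given in electronic energy at ωB97M-V/def2-TZVP//B3LYP-D3(BJ)/def2-SVP in the gas phase and a barrier is counted from the separated molecules, unless something else is named. In the calculation, from the sulfur at less substituted carbon path to the sulfur at more substituted carbon path the barrier in electronic energy above the separated molecules at ωB97M-V/def2-TZVP//B3LYP-D3(BJ)/def2-SVP in the gas phase goes down by 3.9 kcal/mol, from 16.5 kcal/mol to 12.6 kcal/mol. The sulfur at more substituted carbon path is favoured over the sulfur at less substituted carbon path, of the paths computed.

What sets the transition states apart? Begin with the shared ground: the two paths are about the same in the share of its change in bond order that O6-H6 has made, the charge on O6 and the charge on H6, all at the transition state. Where does each saddle point stand along its path? The transition state is central in both paths.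

Now turn to the alkyne carbons, the atoms that trade partners between the paths. The optimised structure of one saddle point carries -0.21 e on C8 at the transition state of the sulfur at less substituted carbon path and -0.16 e on C3. The other saddle point carries -0.35 e on C8 at the transition state of the sulfur at more substituted carbon path and 0.02 e on C3. And sulfur itself? The charge on S5 at the transition state of the sulfur at less substituted carbon path, 0.66 e, is more positive than that at the transition state of the sulfur at more substituted carbon path, 0.62 e.

What about the two products? The reaction energy in electronic energy between the separate, relaxed molecules of the two sides at ωB97M-V/def2-TZVP//B3LYP-D3(BJ)/def2-SVP in the gas phase on the sulfur at more substituted carbon path, -29.9 kcal/mol, is lower than that on the sulfur at less substituted carbon path, -28.7 kcal/mol.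

One final comparison is for you to weigh: the barrier in electronic energy above the separated molecules at B3LYP-D3(BJ)/def2-SVP in the gas phase on the sulfur at less substituted carbon path, 11.1 kcal/mol, is higher than that on the sulfur at more substituted carbon path, 6.4 kcal/mol.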